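Start with the two molecules as drawn: `CC(C)[N:6]=[N+:3]=[N-:5].FC(F)(F)OC[C:9]#[CH:1]>>CC(C)[n:6]1[n:3][n:5][c:9](COC(F)(F)F)[cH:1]1`. The azide carries an isopropyl group on N6, at one end of its chain of three nitrogens. N3 stands in the middle of that chain, and N5 at the other end bears no group. The alkyne has a hydrogen on C1. Its other carbon, C9, bears a methylene group, and an oxygen links that methylene group to the trifluoromethyl group. In the product, N6-C1 is a new bond and N5-C9 is a new bond, so N6, N3, N5, C9 and C1 make a ring of five atoms.

The step drawn here, read from left to right, is a 1,3-dipolar cycloaddition of an azide to an alkyne.

How high is the barrier on the way to that ring? What follows is electronic energy at ωB97M-V/def2-TZVP on geometries from B3LYP-D3(BJ)/def2-SVP in the gas phase wherever nothing else is named, with each barrier counted from the separated molecules. In the calculation the step has a 16.5 kcal/mol barrier at ωB97M-V/def2-TZVP//B3LYP-D3(BJ)/def2-SVP in the gas phase, in electronic energy, above the separated molecules.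

Is that the only number this saddle point can carry? From where is the count begun? The two molecules also form a complex, the minimum at the reactant end of the path. That zero brings a 20.9 kcal/mol barrier at ωB97M-V/def2-TZVP//B3LYP-D3(BJ)/def2-SVP in the gas phase, in electronic energy, above the complex of the two partners.

How far apart do the two zeros lie at the level that made the geometries? Counted from the complex of the two partners the barrier in electronic energy at B3LYP-D3(BJ)/def2-SVP in the gas phase is 7.0 kcal/mol higher than counted from the separated molecules. One caution: in a basis of this size each partner borrows the other's basis functions once the two are close, which lowers the complex and the transition state by a few kcal/mol against the separated molecules (basis-set superposition).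

What does the method do when the structures stay as they are? Keeping the structures of the saddle point and of the minima on both sides as B3LYP-D3(BJ)/def2-SVP gave them, the barrier in electronic energy above the separated molecules in the gas phase is 11.0 kcal/mol at B3LYP-D3(BJ)/def2-SVP, 18.9 kcal/mol at M06-2X/def2-TZVP, 10.6 kcal/mol at PBE0-D3(BJ)/def2-SVP, 18.6 kcal/mol at ωB97X-D/def2-TZVP and 16.5 kcal/mol at ωB97M-V/def2-TZVP.

How does each method stand against the one that made the geometries? Taking them one at a time, set against B3LYP-D3(BJ)/def2-SVP, M06-2X/def2-TZVP//B3LYP-D3(BJ)/def2-SVP raises the barrier, counted from the separated molecules, by 7.9 kcal/mol, both in electronic energy in the gas phase. Beside it, set against B3LYP-D3(BJ)/def2-SVP, ωB97X-D/def2-TZVP//B3LYP-D3(BJ)/def2-SVP raises the barrier, counted from the separated molecules, by 7.6 kcal/mol, both in electronic energy in the gas phase. Last of the three, set against B3LYP-D3(BJ)/def2-SVP, PBE0-D3(BJ)/def2-SVP//B3LYP-D3(BJ)/def2-SVP moves the barrier, counted from the separated molecules, by 0.4 kcal/mol, which counts as about the same, both in electronic energy in the gas phase.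

What does a continuum around the molecules do to the barrier? Two solvents were tried, each with two models. At B3LYP-D3(BJ)/def2-SVP, in electronic energy, a conductor-like polarizable continuum model of acetonitrile in place of the gas phase raises the barrier, counted from the separated molecules, by 2.0 kcal/mol. With the second model of that solvent, at B3LYP-D3(BJ)/def2-SVP, in electronic energy, the SMD (solvation model based on density) continuum model of acetonitrile in place of the gas phase moves the barrier, counted from the separated molecules, by 0.7 kcal/mol, which counts as about the same. For the second solvent, at B3LYP-D3(BJ)/def2-SVP, in electronic energy, a conductor-like polarizable continuum model of toluene in place of the gas phase raises the barrier, counted from the separated molecules, by 1.1 kcal/mol, while at B3LYP-D3(BJ)/def2-SVP, in electronic energy, the SMD (solvation model based on density) continuum model of toluene in place of the gas phase moves the barrier, counted from the separated molecules, by 0.4 kcal/mol, which counts as about the same.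

Where does the step lead, once the ring is closed?

The step has a -73.5 kcal/mol reaction energy at ωB97M-V/def2-TZVP//B3LYP-D3(BJ)/def2-SVP in the gas phase, in electronic energy, between the minima at the two ends of the path. The path shows a -71.0 kcal/mol reaction energy at B3LYP-D3(BJ)/def2-SVP in the gas phase, in electronic energy, between the minima at the two ends of the path.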